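In this case the forecaster could see the structures, the bonds that change, the level of theory and the medium; it could not see any number of the calculation. No energy, length or bond order lay before it. The reaction in question is `C[C@@H:5]1[O:4][C:9](=O)[CH2:8][CH:6]=[C:3]1c1cc(F)cc(F)c1>>C/[CH:5]=[C:3](/c1cc(F)cc(F)c1)[CH:6]=[CH2:8].O=[C:9]=[O:4]`. As drawn, from left to right, this step is a retro-hetero-Diels-Alder loss of carbon dioxide from a 3,6-dihydro-2-pyranone to a diene.

The ring of the reactant has six atoms: O4, C9, C8, C6, C3 and C5. C9 carries the carbonyl oxygen and is joined to O4 and to C8. C5 bears a methyl group, and C3 bears a phenyl ring with two fluorine atoms. C3 and C6 share the double bond of the ring. Two bonds break, C8-C9 and C5-O4. In the drawn products, C6-C3 drops to a single bond, while C3-C5 and C8-C6 rise to double bonds in the diene. O4-C9 rises to a double bond in carbon dioxide.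

From these structures the forecaster reasoned that neither breaking bond was weak. It reasoned that the barrier should depend on how far the two ring bonds had to stretch before the conjugation of the diene and the second carbonyl of carbon dioxide paid back the cost. From this the forecaster inferred a figure for the barrier. The forecaster pictured C8-C9 as the longer partial bond at the saddle point, since breaking it would become favourable only once the carbon dioxide fragment was nearly linear. It expected C5-O4 to stretch less in absolute terms from its short starting length. The forecaster reasoned, mistakenly, that the aryl ring could delocalise allylic and benzylic-type character building up at C5 and C3 during that stretch (the aryl ring sits on the middle carbon of the allyl unit, while the allylic character falls on the ends, C5 and C6), and it thought that the ester carbonyl should stabilise the oxygen end. The forecaster assumed a roughly thermoneutral reaction in electronic energy. It concluded that the transition state should lie neither very early nor very late, and that it should be central.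

The calculation can now be taken point by point. What follows is electronic energy with zero-point energy at ωB97M-V/def2-TZVP on geometries from B3LYP-D3(BJ)/def2-SVP in the gas phase wherever nothing else is named, with each barrier counted from the reactant at its lowest located minimum.

How high is the climb? The calculation arrives at a barrier in electronic energy with zero-point energy above the reactant at its lowest located minimum at ωB97M-V/def2-TZVP//B3LYP-D3(BJ)/def2-SVP in the gas phase that comes to 47.7 kcal/mol. The blind forecast of 41.0 kcal/mol for the barrier in electronic energy with zero-point energy above the reactant at its lowest located minimum at ωB97M-V/def2-TZVP//B3LYP-D3(BJ)/def2-SVP in the gas phase came out 6.7 kcal/mol too low. For the step as a whole, the corresponding figure is a reaction energy in electronic energy with zero-point energy between the separate, relaxed molecules of the two sides at ωB97M-V/def2-TZVP//B3LYP-D3(BJ)/def2-SVP in the gas phase that comes to 1.0 kcal/mol.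

The next question concerns the geometry of the saddle point, a structure with a single imaginary frequency of 567i cm-1. The carbon-carbon bond that breaks has C8-C9 measuring 1.52 Å at the reactant end of the path and then C8-C9 measuring 1.81 Å at the transition state. The forecast of 2.25 Å for C8-C9 came out 0.44 Å too long. The other breaking bond has C5-O4 measuring 1.44 Å at the reactant end of the path and then C5-O4 measuring 2.20 Å at the transition state. The forecast of 2.05 Å for C5-O4 came out 0.15 Å too short, which counts as a hit. The guess that C8-C9 would be the longer partial bond, with C5-O4 stretching less, did not hold.

Lengths alone leave the electronic structure of this point open, so bond orders and charges come next. The bond orders are of Wiberg's kind, in the IAO basis and the charges are IAO charges, at B3LYP-D3(BJ)/def2-SVP. The bond order of C8-C9 at the transition state, 0.57, is larger than that of C5-O4, 0.25. Around the remaining ring atoms the calculation places a C8-C6 bond order of 1.32 at the transition state, a C3-C5 bond order of 1.40 and a C6-C3 bond order of 1.40. Within the departing carbon dioxide unit stands an O4-C9 bond order of 1.53.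

The charges are best read at the two points of the path, atom by atom. The ring oxygen shows a charge of -0.34 e on O4 at the reactant end of the path and then a charge of -0.45 e on O4 at the transition state. The methyl-bearing carbon shows a charge of 0.10 e on C5 at the reactant end of the path and then a charge of 0.07 e on C5 at the transition state. The carbonyl carbon shows a charge of 0.52 e on C9 at the reactant end of the path and then a charge of 0.54 e on C9 at the transition state. The methylene carbon shows a charge of -0.32 e on C8 at the reactant end of the path and then a charge of -0.32 e on C8 at the transition state.

What remains is the timing and the position of the saddle point. The path runs in one stage, and along the path C8-C9 lags behind C5-O4. In the motion across the saddle point, of the stretching of the two breaking bonds in the imaginary mode, C8-C9 makes up 67%. How far have the two bonds come? C8-C9 has covered 41% of the way to its product bond order at the transition state, and C5-O4 has covered 72% of the way to its product bond order. The two breaking bonds have made 56% of their change in bond order on average, and the calculation adds a synchronicity of 0.72 at the transition state. The blind forecast that the transition state would be central holds: this is a central transition state.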